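Let us put the step on the board: `CCC[C:8]([C-:2](C(F)(F)F)[N+:7](C)=[CH2:4])=[O:9]>>CCC[C:8]1=[C:2](C(F)(F)F)[N:7](C)[CH2:4][O:9]1`.

One new bond has to be made, C4-O9, and as drawn no bond breaks outright. The rest is a change of bond orders along the chain of atoms. N7-C4 drops to a single bond. C8-O9 drops to a single bond. C2-C8 rises to a double bond. On the left we see formal charges: plus on N7, which also bears a methyl group, and minus on C2, which also bears the trifluoromethyl group. C8 carries a propyl chain. On the right both charges are gone, and the ring runs O9, C8, C2, N7, C4 and back to O9.

The step drawn here, read from left to right, is a ring closure of an acyl azomethine ylide to a 4-oxazoline.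

We optimise the saddle point and the minima on both sides at B3LYP-D3(BJ)/def2-SVP in the gas phase. Two further levels join it, B3LYP/def2-SVP and ωB97X-D/def2-TZVP, each as a single point on those geometries. Three questions stand open. How high is the barrier to closing C4-O9? Where does the product lie against the reactant? How far does each number differ from level to level?

Unless the sentence names something else, read every energy as electronic energy at B3LYP-D3(BJ)/def2-SVP in the gas phase and every barrier as measured from the reactant at its lowest located minimum. The calculation gives the ring closure a barrier of 3.5 kcal/mol in electronic energy above the reactant at its lowest located minimum at B3LYP-D3(BJ)/def2-SVP in the gas phase. Next on the board we write a barrier of 3.7 kcal/mol in electronic energy above the reactant at its lowest located minimum at B3LYP/def2-SVP//B3LYP-D3(BJ)/def2-SVP in the gas phase. The third entry in the row is a barrier of 1.5 kcal/mol in electronic energy above the reactant at its lowest located minimum at ωB97X-D/def2-TZVP//B3LYP-D3(BJ)/def2-SVP in the gas phase.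

Now the other end of the path, under the same structures. For the closed ring, the computed result is a -11.6 kcal/mol reaction energy in electronic energy between the reactant and the product, each at its lowest located minimum at B3LYP-D3(BJ)/def2-SVP in the gas phase. Beside it we set a -12.0 kcal/mol reaction energy in electronic energy between the reactant and the product, each at its lowest located minimum at B3LYP/def2-SVP//B3LYP-D3(BJ)/def2-SVP in the gas phase. The row ends with a -17.2 kcal/mol reaction energy in electronic energy between the reactant and the product, each at its lowest located minimum at ωB97X-D/def2-TZVP//B3LYP-D3(BJ)/def2-SVP in the gas phase.

Back to the saddle point, and to the barriers in the same order of levels. What separates each entry from the geometry's own level? At B3LYP-D3(BJ)/def2-SVP, in electronic energy, the D3(BJ) dispersion term moves the barrier, counted from the reactant at its lowest located minimum, by 0.2 kcal/mol: the two values count as about the same. For the remaining entry, in electronic energy in the gas phase, the change from B3LYP-D3(BJ)/def2-SVP to ωB97X-D/def2-TZVP//B3LYP-D3(BJ)/def2-SVP lowers the barrier, counted from the reactant at its lowest located minimum, by 2.0 kcal/mol.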